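What sits on the reacting atoms? Start with the drawing, the one thing here that needs no trust: `CO[C:4]([C@@H:6](C)[CH2:3][CH:1]=[CH2:2])=[CH2:9]>>CO/[C:4](=[CH:6]/C)[CH2:9][CH2:2][CH:1]=[CH2:3]`. C4 carries a methoxy group and is joined by a double bond to the methylene end C9. Its other neighbour, C6, carries a methyl group and is bonded to C3, a methylene carbon. C3 is bonded to C1, and C1 is joined by a double bond to the methylene end C2. So the methoxy group sits next to C9, where a new bond must form, and next to C6, where a bond must break. The methyl group sits on C6 itself. C2-C9 forms and C3-C6 breaks. On the right of the drawing C4 and C6 share a double bond, and so do C1 and C3, while C4-C9 and C1-C2 have dropped to single bonds. As drawn, from left to right, this step is a Cope rearrangement.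

What could such groups do to the step? The forecaster reasoned that the methoxy group on C4 would pull the transition state toward a looser geometry. It reasoned that the methyl group on C6 would weaken C3-C6. The forecaster concluded that C3-C6 should break before C2-C9 closes, within a single passage with no intermediate. It judged that the transition state should be central, with both bonds partly made in a chair arrangement. The forecaster expected each of the two groups to shave a little off the barrier of the unsubstituted rearrangement.

Now test all of that against the calculation. The setting, unless another is named: electronic energy, B3LYP-D3(BJ)/def2-SVP, the gas phase, with a barrier measured from the minimum at the reactant end of the path. Bond orders are Wiberg bond orders in the IAO basis. Where does the saddle point stand on the path? The transition state lies at 52% of the stretch of the path in which the bonds change. Check C2-C9 and C3-C6 there: 52% into the stretch of the path in which the bonds change, the electronic energy at B3LYP-D3(BJ)/def2-SVP in the gas phase stands at 35.1 kcal/mol above the minimum at the reactant end of the path; C2-C9 is 2.04 Å long (bond order 0.51), C3-C6 is 2.09 Å long (0.46). The blind forecast that the transition state would be central holds: early or late is judged here by the bond orders: on average the two forming and breaking bonds have come 52% of their way at the transition state (early under 40%, late over 60%), which makes it central; the place on the way, in per cent of the stretch, is a second measure.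

Does the path pause anywhere on the way over? The blind forecast that the path would run in one stage holds: along the path the bonds change in one stage. Do C2-C9 and C3-C6 keep step, or does one run ahead? At the transition state, C3-C6 and C2-C9 are about equally far along. C2-C9 is half changed at 50% of the stretch of the path in which the bonds change, and C3-C6 is half changed at 50% of that stretch. On the sequence: the blind forecast that C3-C6 would change before C2-C9 along the path stays open: the calculation does not settle it.

How high is the pass over which C9 and C2 must meet? The calculation finds a barrier that comes to 41.1 kcal/mol in electronic energy above the minimum at the reactant end of the path at ωB97M-V/def2-TZVP//B3LYP-D3(BJ)/def2-SVP in the gas phase. Beside it stands a barrier that comes to 35.1 kcal/mol in electronic energy above the minimum at the reactant end of the path at B3LYP-D3(BJ)/def2-SVP in the gas phase. The blind forecast of 28.0 kcal/mol for the barrier in electronic energy above the minimum at the reactant end of the path at B3LYP-D3(BJ)/def2-SVP in the gas phase proved 7.1 kcal/mol too low.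

What is left of C3-C6 near the close of the stretch, and what has become of C2-C9? 99% into the stretch of the path in which the bonds change, the electronic energy at B3LYP-D3(BJ)/def2-SVP in the gas phase stands at 15.4 kcal/mol above the minimum at the reactant end of the path; C2-C9 is 1.59 Å long (bond order 0.94), C3-C6 is 2.58 Å long (0.06). At 99% of that stretch the path is not yet at its end: the energy there lies 11.4 kcal/mol above the minimum at the product end of the path. The calculation gives a reaction energy of 4.0 kcal/mol in electronic energy between the minima at the two ends of the path at B3LYP-D3(BJ)/def2-SVP in the gas phase.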